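`CO[C:4]1=[CH:5][CH:7]=[CH:2]C1.C[N:6]=[O:9]>>CO[C@@:4]12C[C@@H:2]([CH:7]=[CH:5]1)[O:9][N:6]2C`

`C[C:4]1=[CH:5][CH:7]=[CH:2]C1.C[N:6]=[O:9]>>C[C@:4]12C[C@H:2]([CH:7]=[CH:5]1)[O:9][N:6]2C`

As drawn, from left to right, either reaction is a hetero-Diels-Alder reaction of a diene with a heterodienophile.

One group separates the two structures: C4 of the diene carries a methoxy group in the methoxy member and a methyl group in the methyl member. Everywhere else the two drawings are the same. The diene is a five-membered carbon ring with double bonds at C4-C5 and C7-C2, a single bond at C5-C7, and an unlabelled methylene carbon linking C2 back to C4. Its partner in both reactions is nitrosomethane, with a methyl group on N6 and a double bond at N6-O9.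

Two bonds form: C4-N6 and C2-O9. No bond breaks as drawn. C4-C5, C7-C2 and N6-O9 each drop to a single bond, and C5-C7 rises to a double bond. The changed group stands directly on C4, an atom that gains a bond, the new one to N6.

Each product is a bicycle: a six-membered ring of C4, N6, O9, C2, C7 and C5, bridged across C2 and C4 by the methylene carbon. C4 is a bridgehead there, bearing the methoxy group in the methoxy member's product and the methyl group in the methyl member's product.

The energies at both levels rest on the geometries optimised at B3LYP-D3(BJ)/def2-SVP; the kind of energy and the medium stay the same throughout: electronic energy, in the gas phase; for either member a barrier is the height above the separated molecules; two barriers that lie 1.0 kcal/mol or less apart count as too close to call. The members are compared by their exo transition states, and the endo ones are left out.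

At B3LYP-D3(BJ)/def2-SVP the barrier is 11.8 kcal/mol for the methoxy member and 13.1 kcal/mol for the methyl member: the methoxy member has the lower barrier, by 1.3 kcal/mol.

The methoxy member's barrier stands at 16.5 kcal/mol and the methyl member's at 17.3 kcal/mol at B3LYP-D3(BJ)/def2-TZVP; with 0.8 kcal/mol between the two, the barriers are too close to call.

Between B3LYP-D3(BJ)/def2-SVP and B3LYP-D3(BJ)/def2-TZVP the two barriers move by +4.7 kcal/mol (the methoxy member) and +4.2 kcal/mol (the methyl member); with its sign, as the methyl member's barrier less the methoxy member's, the gap reads +1.3 kcal/mol and then +0.8 kcal/mol: a move of 0.5 kcal/mol.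

Taking the counted pairs of the class together, 509 pairs of 516 reactions, 3.8 kcal/mol is the median size of a barrier's move and 0.3 kcal/mol that of a gap's; eight of ten gaps move by 0.9 kcal/mol or less; 357 of the pairs have a gap that is called at B3LYP-D3(BJ)/def2-SVP: at B3LYP-D3(BJ)/def2-TZVP the order is kept in 334 of these, turned round in 1 and too close to call in 22; this pair is one of those counted.

Should a further pair of this class come up, the gap at B3LYP-D3(BJ)/def2-TZVP is usually found within 0.9 kcal/mol of the gap at B3LYP-D3(BJ)/def2-SVP; against a gap's 0.3 kcal/mol, a barrier's own median move is 3.8 kcal/mol: twice as much or more; these numbers are on the change of level alone, not on how true either level is.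

This pair's gap moves by 0.5 kcal/mol, within the allowance of 0.9 kcal/mol; the methoxy member has the lower barrier at B3LYP-D3(BJ)/def2-SVP; at B3LYP-D3(BJ)/def2-TZVP the two are too close to call.

How often such an estimate holds was counted on some computed cases of the class; for further cases it may hold less often.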